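`C[Si](C)(C)O[C:7]1=[CH:1][CH2:3][S:6](=O)(=O)[C@@H:8]1C`

C8 carries a methyl group and stands next to C7, which bears a silyl ether oxygen. C3 is a methylene group joined to C1, which carries only a hydrogen. C8 and C3 are both bonded to S6, the sulfone sulfur with its two oxygens, while C7 and C1 share the double bond. The reactant contains one five-membered ring. The step as drawn is `C[Si](C)(C)O[C:7]1=[CH:1][CH2:3][S:6](=O)(=O)[C@@H:8]1C>>C[Si](C)(C)O/[C:7](=[CH:8]\C)[CH:1]=[CH2:3].O=[S:6]=O`. As drawn, from left to right, this step is a cheletropic loss of sulfur dioxide from a 3-sulfolene to a diene. C8-S6 and C3-S6 break, C7-C1 drops to a single bond, and C8-C7 and C1-C3 each rise to a double bond. On the diene, C7 keeps its silyl ether oxygen and C8 keeps its methyl group.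

The forecaster reasoned that one atom leaving the two ends of a four-carbon unit would pass through a single transition state in one stage. C8-S6 was expected to lengthen first, because a partly broken bond there would leave electron density on a secondary carbon that the forecaster mistakenly took to be helped by conjugation with the oxygen-bearing C7; such density would spread to C1, not onto C7 or its oxygen. C3-S6 was expected to lag, on the mistaken view that the methylene carbon C3 would have no comparable help, though C3 is allylic just as C8 is. The forecaster judged that the barrier would be moderate, with the substitution at C8 lowering it slightly. The transition state should lie near the middle of the path, with both carbon-sulfur bonds stretched and the geometry of the diene not yet reached.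

For the path, the level is B3LYP-D3(BJ)/def2-SVP in the gas phase and the energies are given in electronic energy, unless something else is named; a barrier is counted from the minimum at the reactant end of the path. Throughout, the bond orders are of Wiberg's kind, in the IAO basis. The bonds to watch are C8-S6 and C3-S6: at 3% of the stretch of the path in which the bonds change the electronic energy at B3LYP-D3(BJ)/def2-SVP in the gas phase is 6.3 kcal/mol above the minimum at the reactant end of the path, with C8-S6 at 1.88 Å (bond order 0.69), C3-S6 at 1.90 Å (0.70).

Where does the transition state lie? The transition state lies at 43% of the stretch of the path in which the bonds change. This saddle point carries a barrier in electronic energy above the minimum at the reactant end of the path at B3LYP-D3(BJ)/def2-SVP in the gas phase that comes to 16.0 kcal/mol. Beside it stands a barrier in electronic energy above the minimum at the reactant end of the path at ωB97M-V/def2-TZVP//B3LYP-D3(BJ)/def2-SVP in the gas phase that comes to 30.2 kcal/mol. The blind forecast of 31.0 kcal/mol for the barrier in electronic energy above the minimum at the reactant end of the path at B3LYP-D3(BJ)/def2-SVP in the gas phase lies 15.0 kcal/mol over the calculated value. For the place of the saddle point, the blind forecast that the transition state would be central holds: judged by how far the bond changes have come, the transition state is central.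

How do C3-S6 and C8-S6 stand at the transition state? C3-S6 is further along than C8-S6 at the transition state. On the sequence along the path, the blind forecast that C8-S6 would change before C3-S6 along the path has the numbers leaning against it: they put C3-S6 ahead, though not by enough on every measure for a firm call. The forecast that the path would run in one stage does not hold: the path runs in two stages through a single transition state, with no minimum between them.

Next in view are C8 and C3 with their bonds to S6: at 49% of the stretch of the path in which the bonds change the electronic energy at B3LYP-D3(BJ)/def2-SVP in the gas phase is 15.5 kcal/mol above the minimum at the reactant end of the path, with C8-S6 at 2.13 Å (bond order 0.45), C3-S6 at 2.46 Å (0.26). The point at 49% of that stretch is not the path's end: its energy stands 17.9 kcal/mol above the minimum at the product end of the path. The calculation gives a reaction energy in electronic energy between the minima at the two ends of the path at B3LYP-D3(BJ)/def2-SVP in the gas phase that comes to -2.4 kcal/mol. With the geometries unchanged, a better level, ωB97M-V/def2-TZVP, gives this step a reaction energy of +13.7 kcal/mol. In electronic energy the step is therefore uphill, not downhill.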